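`C[c:8]1[n:2][n:7](-c2ccccc2)[c:1](=O)[o:5]1>>C[C:8]#[N+:2][N-:7]c1ccccc1.O=[C:1]=[O:5]`

`COC(=O)C[n:7]1[n:2][c:8](C)[o:5][c:1]1=O>>COC(=O)C[N-:7][N+:2]#[C:8]C.O=[C:1]=[O:5]`

One class holds both reactions shown: taken from left to right as drawn, either one is a loss of carbon dioxide from a 1,3,4-oxadiazol-2(3H)-one to a nitrile imine.

Both reactions share one core: a five-membered ring of C1, O5, C8, N2 and N7, with a carbonyl oxygen on C1 and a methyl group on C8. The left-hand side of each reaction is that ring compound, one neutral molecule. The right-hand side is two molecules, carbon dioxide and a nitrile imine. Two bonds break, the same two in both reactions: C8-O5 and N7-C1. The five-membered ring is gone on the right-hand side. Carbon dioxide consists of C1, its carbonyl oxygen and O5, and C1-O5 rises to a double bond. The nitrile imine is an open chain with the methyl group, C8, N2 and N7 in a row, a triple bond at C8-N2, a formal positive charge on N2 and a formal negative charge on N7. The one changed group is the substituent on N7. In the phenyl member, a ring carbon of the phenyl group is bonded to N7. In the (methoxycarbonyl)methyl member, a methylene carbon is bonded to N7, and the ester group stands on that methylene carbon, one atom further off. On both sides of each reaction, the group sits directly on N7, an atom whose bonds change.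

Structures are not part of the comparison: reactants and products are those optimised at B3LYP-D3(BJ)/def2-SVP for both levels; a difference of 1.0 kcal/mol or less is too close to call; above that, the lower reaction energy is the more negative or less positive one; either member's reaction energy is a difference between the separate, relaxed molecules of the two sides: right-hand side less left-hand side; the four reaction energies are electronic energies, computed for the gas phase.

The reaction energies at B3LYP-D3(BJ)/def2-SVP are 44.8 kcal/mol (the phenyl member) and 48.3 kcal/mol (the (methoxycarbonyl)methyl member); the phenyl member's reaction energy is the lower of the two, by 3.5 kcal/mol.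

At ωB97M-V/def2-TZVP the phenyl member shows a reaction energy of 49.4 kcal/mol, the (methoxycarbonyl)methyl member one of 52.2 kcal/mol; the phenyl member's reaction energy is the lower of the two, by 2.8 kcal/mol.

The difference, the (methoxycarbonyl)methyl member's reaction energy less the phenyl member's, is itself a reaction energy: that of a formal exchange, the (methoxycarbonyl)methyl member's reaction run forwards and the phenyl member's run backwards.

The step from B3LYP-D3(BJ)/def2-SVP to ωB97M-V/def2-TZVP changes the reaction energy of the phenyl member by +4.6 kcal/mol and that of the (methoxycarbonyl)methyl member by +3.9 kcal/mol: the difference goes from +3.5 kcal/mol to +2.8 kcal/mol, a change of 0.7 kcal/mol.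

From 41 reactions of this class 86 pairs were formed and counted: a reaction energy shifts by 4.2 kcal/mol in the median, a difference by 0.2 kcal/mol (sizes only); eight in ten differences change by 0.6 kcal/mol at most; a lower member can be named at B3LYP-D3(BJ)/def2-SVP in 49 pairs: at ωB97M-V/def2-TZVP the same member is lower in 49, the other in none, and the call is too close in none; this pair was itself counted for the class.

On a further pair from this class, estimate the difference at ωB97M-V/def2-TZVP by the one at B3LYP-D3(BJ)/def2-SVP; eight times out of ten the two lie within 0.6 kcal/mol; of the 49 ranked pairs the ranking survives in 49; a difference changes by 0.2 kcal/mol in the median, a reaction energy on its own shifts by 4.2 kcal/mol: at least twice as much; agreement between the two settings is counted; the accuracy of either level is a separate matter.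

For this pair the rule is off by 0.7 kcal/mol, a miss outside the 0.6 kcal/mol that covers eight pairs in ten; and the phenyl member keeps the lower reaction energy from B3LYP-D3(BJ)/def2-SVP to ωB97M-V/def2-TZVP.

How often such an estimate holds was counted on some computed cases of the class; for further cases it may hold less often.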